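Question: for the step `C/[C:9](O)=[C:1](\[C:4](N)=O)[NH2:3]>>C[C:9](O)([C:4](N)=O)[C-:1]=[NH2+:3]`, how high is the barrier, how long are the two changing bonds to the migrating carbon at the saddle point, and where on the path does that saddle point lie?

On seeing the structures, the forecaster thought of a shift of the carboxamide carbon C4 from one alkene carbon to the other. The drawn structures show what has to happen. In the reactant `C/[C:9](O)=[C:1](/[NH2:3])[C:4](N)=O` the carbon C1 carries the amino nitrogen N3 and the amide carbon C4, and C9 carries a methyl group and a hydroxyl group. C4-C1 breaks and C4-C9 forms. In the product `C[C:9](O)([C-:1]=[NH2+:3])[C:4](N)=O` the carbon C9 has four single bonds, C1-N3 has gone from a single to a double bond, and C1 keeps two neighbours, C9 and N3, with a formal negative charge on C1 and a formal positive charge on N3. The three reacting carbons C1, C4 and C9 form a ring of three atoms at the transition state.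

The forecaster reasoned that the amino group, the double bond and the amide carbonyl are conjugated in the reactant and that this should make the reactant quite stable. The forecaster judged that the product is a carbene-like species supported only by the neighbouring nitrogen and that it should lie well above the reactant. From such a climb the forecaster inferred that the transition state would look like the product and would come late. The forecaster thought that the carbonyl of the migrating group and the hydroxyl on the receiving carbon might help somewhat in the bridged arrangement. It reasoned that giving up the conjugation with no partner to assist should still be costly, and the barrier was guessed accordingly. For a late saddle point the forecaster expected the forming bond to be close to a stretched single bond, and it expected the breaking bond to be clearly elongated yet not severed.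

Now the calculation, beginning with geometry. The migrating carbon starts from a C4-C1 distance of 1.50 Å at the reactant end of the path and ends with a C4-C9 distance of 1.56 Å at the product end of the path. In between, the calculation gives C4-C9 at 1.89 Å and C4-C1 at 1.91 Å at the transition state. For the bonding analysis, by bond order is meant the Wiberg bond order in the IAO basis, by charge the IAO charge, at B3LYP-D3(BJ)/def2-SVP. The calculation gives a C4-C9 bond order of 0.45 at the transition state and a C4-C1 bond order of 0.44. As a measure of the position, on average the two forming and breaking bonds stand at 54% of their change in bond order. The flanking bonds show a C1-N3 bond order of 1.33 and a C1-C9 bond order of 1.27. According to the calculation, the path has a single stage.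

For the energies, the level is ωB97M-V/def2-TZVP//B3LYP-D3(BJ)/def2-SVP in the gas phase and the energies are given in electronic energy, unless something else is named; a barrier is counted from the minimum at the reactant end of the path. The calculation gives a barrier of 59.2 kcal/mol in electronic energy above the minimum at the reactant end of the path at ωB97M-V/def2-TZVP//B3LYP-D3(BJ)/def2-SVP in the gas phase. For the step as a whole it gives a reaction energy of 34.4 kcal/mol in electronic energy between the minima at the two ends of the path at ωB97M-V/def2-TZVP//B3LYP-D3(BJ)/def2-SVP in the gas phase.

The verdicts come item by item. On the height: the blind forecast of 52.0 kcal/mol for the barrier in electronic energy above the minimum at the reactant end of the path at ωB97M-V/def2-TZVP//B3LYP-D3(BJ)/def2-SVP in the gas phase came out 7.2 kcal/mol too low. On the position along the path: the blind forecast that the transition state would be late does not hold: the saddle point is central. On the new bond: the blind forecast of 1.85 Å for C4-C9 at the transition state came out 0.04 Å too short, which counts as a hit. On the bond that is given up: the forecast of 2.05 Å for C4-C1 came out 0.14 Å too long, which counts as a hit.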